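`C/[CH:7]=[C:4](N)\[C:8](C)=[C:1](/N)O`

The bonds that have to be made and changed all join the labelled carbons C1, C4, C7 and C8: `C/[CH:7]=[C:4](N)\[C:8](C)=[C:1](/N)O>>C[C@@H:7]1[C@:1](N)(O)[C:8](C)=[C:4]1N`. A carbon-carbon bond forms, a carbon-carbon single bond becomes a double bond and two carbon-carbon double bonds become single bonds: this step and the other members of its class, steps that start from one molecule, taken from a public data set and computed anew, share this pattern of bonds. The class takes in which changing bonds share an atom and leaves out all else in a structure; in size the members go up to 10 non-hydrogen atoms.

The reactant is an open-chain diene: four carbons in the sequence C7, C4, C8, C1, with double bonds C4-C7 and C1-C8 joined through the single bond C4-C8. Both double bonds are drawn with a defined geometry. C7 carries a methyl group and a hydrogen, C4 an amino group and C8 a methyl group. C1, at the other end of the chain, carries an amino group and a hydroxyl group, and it is the only one of the four carbons bonded to two atoms other than carbon. The two chain ends, C7 and C1, are the atoms that become bonded: C1-C7 forms, a new carbon-carbon single bond. In the same step C1-C8 drops to a single bond, C4-C7 drops to a single bond and C4-C8 rises to a double bond. The product holds a new ring of four carbons with its one double bond between C4 and C8, and C1 and C7 are now stereocentres, each drawn with a defined configuration.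

One level throughout, B3LYP-D3(BJ)/def2-SVP, gas phase, geometries and harmonic frequencies included; in this class one molecule passes through the saddle point; each barrier is taken from the minimum at the reactant end of the path. Zero-point energy is what a molecule's vibrations keep at absolute zero; a barrier takes in its change from starting point to saddle point. With zero-point energy the barrier of this step reads 38.5 kcal/mol, in electronic energy 39.8 kcal/mol: they differ by the correction, -1.3 kcal/mol. Over 344 counted steps of the class: a median correction of -1.3 kcal/mol, -1.8 kcal/mol to -0.8 kcal/mol for four in five; this step's correction lies inside that range. An estimate for a further step of the class: its electronic barrier with 1.3 kcal/mol taken off, give or take 0.5 kcal/mol; at least four counted steps in five bear that out. Checked on this step itself: 38.5 kcal/mol from the rule, 38.5 kcal/mol from the calculation, a distance of 0.0 kcal/mol, inside the margin.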